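Which bonds change on the two computed paths from `C[C:4](=[O:5])[O:7]N[CH:3]=[O:8]`, how high is each barrier, and in what do the two transition states differ?

The structure as drawn holds two carbonyl groups linked through an oxygen and a nitrogen. At one end stands the acetyl group, whose carbon C4 carries the methyl group and a carbonyl oxygen. C4 is bonded to an oxygen, and that oxygen is bonded to the nitrogen. The nitrogen carries a hydrogen and the formyl group, and the formyl carbon C3 carries a hydrogen of its own and a carbonyl oxygen.

Path 1 is written `C[C:4](ON[CH:3]=O)=[O:5]>>C[CH:4]1ON[C:3](=O)[O:5]1`. Here H3 is the formyl hydrogen and O5 is the acetyl carbonyl oxygen. C3-H3 breaks, C4-H3 forms and C3-O5 forms, while C4-O5 drops to a single bond. C4 ends up with the hydrogen and the methyl group, and C3 keeps its carbonyl oxygen and takes on O5. The product `C[CH:4]1ON[C:3](=O)[O:5]1` holds a five-membered ring of C4, an oxygen, the nitrogen, C3 and O5.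

Path 2 is written `C[C:4](=O)[O:7]N[CH:3]=[O:8]>>C[C:4](=O)[O:8][CH:3]1N[O:7]1`. Here O7 is the oxygen between C4 and the nitrogen, and O8 is the formyl oxygen. The acetyl group moves: C4-O7 breaks and C4-O8 forms. C3-O7 forms as well, and C3-O8 drops to a single bond. The product `C[C:4](=O)[O:8][CH:3]1N[O:7]1` holds a three-membered ring of C3, the nitrogen and O7, with the acetyl group on O8 attached to C3. In both paths the reacting atoms form a ring of four atoms at the transition state.

The forecaster pictured path 1 as a hydride transfer with a concerted ring closure. The forecaster reasoned that breaking the bond to hydrogen would be costly, but it argued that the closure of a favourable five-membered ring would keep the cost in check. For path 2 the forecaster expected a cramped acyl shift around C4. The forecaster judged that the product ring would be high in energy, and it expected the transition state to inherit much of that. The forecaster expected that path 1 would have the lower barrier, and it guessed a number for the gap.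

The level is ωB97M-V/def2-TZVP//B3LYP-D3(BJ)/def2-SVP in the gas phase and the energies are given in electronic energy, unless something else is named; a barrier is counted from the minimum at the reactant end of the path. The blind forecast that path 1 would have the lower barrier does not hold: the barrier in electronic energy above the minimum at the reactant end of the path at ωB97M-V/def2-TZVP//B3LYP-D3(BJ)/def2-SVP in the gas phase on path 1, 76.8 kcal/mol, is higher than that on path 2, 63.0 kcal/mol. Now the size of the gap: the blind forecast of 14.0 kcal/mol for the gap by which path 1 would lie below the other, both barriers taken in electronic energy above the minimum at the reactant end of the path at ωB97M-V/def2-TZVP//B3LYP-D3(BJ)/def2-SVP in the gas phase, came out 27.8 kcal/mol too large.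

For the bonding at the two saddle points, the bond orders are of Wiberg's kind, in the IAO basis and the charges are IAO charges, at B3LYP-D3(BJ)/def2-SVP. The transition state is central in both paths. Take path 1 with the formyl hydrogen in transit between C3 and C4. C3-H3 has made 53% of its change in bond order at the transition state of path 1, and C4-H3 has made 40% of its change in bond order. For the ring closure at O5, C3-O5 has made 53% of its change in bond order. At the transition state of path 1, C3-H3 and C3-O5 are about equally far along.

Path 2 has the acetyl carbon passing from O7 to O8. C4-O7 has made 58% of its change in bond order at the transition state of path 2, and C4-O8 has made 33% of its change in bond order. The two bonds at the acetyl carbon can be compared directly: at the transition state of path 2, C4-O7 is further along than C4-O8. For the ring closure at O7, C3-O7 has made 56% of its change in bond order at the transition state of path 2. At the transition state of path 2, C4-O7 and C3-O7 are about equally far along, and at the transition state of path 2, C4-O8 is less advanced than C3-O7.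

For the barriers themselves, the barrier in electronic energy above the minimum at the reactant end of the path at ωB97M-V/def2-TZVP//B3LYP-D3(BJ)/def2-SVP in the gas phase of path 2 lies 13.8 kcal/mol below that of path 1. Path 2 is favoured over path 1, of the paths computed.

The charges at the reacting atoms give a second view of the two saddle points. Path 1 shows a charge of 0.00 e on H3 at the transition state of path 1, a charge of 0.47 e on C3 and a charge of 0.47 e on C4. Its oxygen O5 carries a charge of -0.46 e on O5. Path 2 shows a charge of 0.37 e on C3 at the transition state of path 2, a charge of 0.53 e on C4 and a charge of -0.50 e on O8. Its oxygen O7 carries a charge of -0.32 e on O7.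

Beyond the saddle points lie the two products: the reaction energy in electronic energy between the minima at the two ends of the path at ωB97M-V/def2-TZVP//B3LYP-D3(BJ)/def2-SVP in the gas phase on path 1, -0.9 kcal/mol, is lower than that on path 2, 25.6 kcal/mol.

One further pair of barriers comes from the method behind the optimised structures: the calculation arrives at a barrier of 80.7 kcal/mol in electronic energy above the minimum at the reactant end of the path at B3LYP-D3(BJ)/def2-SVP in the gas phase on path 1. Beside it stands a barrier of 65.6 kcal/mol in electronic energy above the minimum at the reactant end of the path at B3LYP-D3(BJ)/def2-SVP in the gas phase on path 2.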